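The ylide `[CH2-:1]/[N+:5](C)=[CH:6]\[C:4](C)=[O:3]` carries a methyl group on N5 and an acetyl group on C6, while its other end, C1, is a bare methylene. The ylide `C=C/[CH:6]=[N+:5](\[CH2-:1])C` differs in a vinyl group on C6 and in nothing else. The partner in both reactions is `[CH:7]#[C:9]Cl`, with chlorine on C9 and hydrogen on C7. As drawn in `C/[N+:5]([CH2-:1])=[CH:6]/[C:4](C)=[O:3].Cl[C:9]#[CH:7]>>C[N:5]1[CH2:1][CH:7]=[C:9](Cl)[C@@H:6]1[C:4](C)=[O:3]`, C6 bonds to C9 and C1 bonds to C7; two bonds form and a ring of five atoms closes. The varied group thus sits directly on an atom that gains a bond.

From these structures the forecaster reasoned that the acetyl group would pull electron density out of the ylide and lower its occupied frontier orbital. It reasoned that the same group would stabilize the ylide by delocalizing charge onto the carbonyl oxygen, and that this stabilization would have to be paid back at the transition state. The forecaster thought that a vinyl group would raise that orbital and give the ylide a smaller stabilization. The forecaster concluded that the vinyl member would have the lower barrier and that the gap would come from the weaker stabilization and the better orbital match.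

Unless something else is named, an energy here is an electronic energy at ωB97M-V/def2-TZVP on geometries from B3LYP-D3(BJ)/def2-SVP in the gas phase and a barrier is counted from the separated molecules. The blind forecast that the vinyl member would have the lower barrier holds: the barrier in electronic energy above the separated molecules at ωB97M-V/def2-TZVP//B3LYP-D3(BJ)/def2-SVP in the gas phase for the acetyl member, 5.7 kcal/mol, is higher than that for the vinyl member, 0.4 kcal/mol. On the size of the difference, the blind forecast of 3.0 kcal/mol for the gap by which the vinyl member would lie below the other, both barriers taken in electronic energy above the separated molecules at ωB97M-V/def2-TZVP//B3LYP-D3(BJ)/def2-SVP in the gas phase, came out 2.3 kcal/mol too small. In the calculation, the barrier in electronic energy above the separated molecules at ωB97M-V/def2-TZVP//B3LYP-D3(BJ)/def2-SVP in the gas phase of the vinyl member lies 5.3 kcal/mol below that of the acetyl member.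

By bond order is meant the Wiberg bond order in the IAO basis, at B3LYP-D3(BJ)/def2-SVP. The varied group stands on C6. The next bond to ask about is C6-C9, and C6-C9 at the transition state of the vinyl member, 2.57 Å, is longer than that bond at the transition state of the acetyl member, 2.51 Å. At the methylene end of the ylide, C1-C7 at the transition state of the vinyl member, 2.49 Å, is longer than that bond at the transition state of the acetyl member, 2.42 Å. Within each member, C1-C7 at the transition state of the acetyl member, 2.42 Å, is shorter than C6-C9, 2.51 Å, and C1-C7 at the transition state of the vinyl member, 2.49 Å, is shorter than C6-C9, 2.57 Å. By bond order, C1-C7 and C6-C9 are about equally far along at the transition state of the acetyl member, and at the transition state of the vinyl member, C1-C7 and C6-C9 are about equally far along. The two members are about the same in the share of its change in bond order that C6-C9 has made and the share of its change in bond order that C1-C7 has made, all at the transition state. The transition state is early in both members. As for where the step ends, the reaction energy in electronic energy between the separate, relaxed molecules of the two sides at ωB97M-V/def2-TZVP//B3LYP-D3(BJ)/def2-SVP in the gas phase for the vinyl member, -90.1 kcal/mol, is lower than that for the acetyl member, -76.2 kcal/mol. Does the C1-C7 distance at the transition state go along with the barrier? In this pair the lower barrier in electronic energy above the separated molecules at ωB97M-V/def2-TZVP//B3LYP-D3(BJ)/def2-SVP in the gas phase goes with the longer C1-C7 distance at the transition state.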